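`O=C(O)O[C-:7]=[NH2+:1].[H][H]`

Two bonds have to be made, C7-Ha and C7-Hb, and one has to be broken, Ha-Hb. The starting carbon compound is `[NH2+:1]=[C-:7]OC(=O)O`. Its C7 carries a formal negative charge and is drawn with a double bond to N1, which carries the formal positive charge; the other neighbour of C7 is the oxygen of a carbonic acid group. The partner is `[H][H]`. The product is `[NH2:1][CH2:7]OC(=O)O`, where C7 holds both hydrogens and N1 is a plain amino nitrogen. C7-N1 drops to a single bond in the same step. Written with labels, the step is `O=C(O)O[C-:7]=[NH2+:1].[H][H]>>O=C(O)O[CH2:7][NH2:1]`.

At the saddle point C7, Hb and Ha form a three-membered ring, and the C7-N1 bond lies outside that ring. All structures along this step, the saddle point and the minima on both sides, were optimised at B3LYP-D3(BJ)/def2-SVP; every other level is an energy evaluated on those structures.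

What does it cost to bring both hydrogens onto one carbon? How much does that figure depend on the level named beside it? A convention comes before any energy: unless something else is named, an energy here is an electronic energy at B3LYP-D3(BJ)/def2-SVP in the gas phase, and a barrier is counted from the separated molecules.

For the climb to the saddle point the calculation gives a barrier of 26.5 kcal/mol in electronic energy above the separated molecules at B3LYP-D3(BJ)/def2-SVP in the gas phase. Next to it stands a barrier of 28.6 kcal/mol in electronic energy above the separated molecules at B3LYP/def2-SVP//B3LYP-D3(BJ)/def2-SVP in the gas phase. The third level yields a barrier of 36.0 kcal/mol in electronic energy above the separated molecules at M06-2X/def2-TZVP//B3LYP-D3(BJ)/def2-SVP in the gas phase.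

Now the differences, in the same order of levels. For the dispersion term, at B3LYP-D3(BJ)/def2-SVP, in electronic energy, the D3(BJ) dispersion term lowers the barrier, counted from the separated molecules, by 2.0 kcal/mol. For the third level, set against B3LYP-D3(BJ)/def2-SVP, M06-2X/def2-TZVP//B3LYP-D3(BJ)/def2-SVP raises the barrier, counted from the separated molecules, by 9.4 kcal/mol, both in electronic energy in the gas phase.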